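I start where the forecaster started. It could see the structures and the bonds that change. It could also see the level, the medium and what was asked. It could see no number of the calculation. Here is the step as drawn: `COC(=O)[c:2]1[n:4][n:3][n:7](-c2cccc(Cl)c2)[n:9]1>>COC(=O)[C:2]#[N+:9][N-:7]c1cccc(Cl)c1.[N:4]#[N:3]`.

The step drawn here, read from left to right, is a loss of dinitrogen from a 2,5-disubstituted tetrazole to a nitrile imine.

I read the left side first. The ring has five atoms. C2 is bonded to N4 and N9, and N3 sits between N4 and N7. The ester group hangs on C2. The meta-chlorophenyl group hangs on N7. Now the right side. C2-N4 breaks, and N7-N3 breaks. N3 and N4 leave as dinitrogen, joined by a triple bond. C2 and N9 share a triple bond in the drawn product, and N9 still holds N7. I commit to that reading of the drawing.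

Now the forecaster's reasoning, in brief. The forecaster reasoned that the ring would be sacrificed and two ring bonds stretched, with only partial gain from the new bonding. It judged the step to be hard. The forecaster thought the ester group and the aryl group would help the product fragment, but it expected neither to change the character of the step. It guessed one figure for the barrier on those grounds. The forecaster reasoned that the transition state should resemble the products. It expected both breaking bonds to be extended. C2-N4 should be the longer of the two, because its carbon would have to reorganise toward a linear triple bond. N7-N3 should trail it slightly. The forecaster concluded that the transition state would be late.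

I leave the forecast there and turn to the calculation. First I fix the convention: energies are given in free energy (harmonic, 1 M) at ωB97M-V/def2-TZVP//B3LYP-D3(BJ)/def2-SVP in the gas phase, unless something else is named, and a barrier is counted from the reactant at its lowest located minimum.

How high is the pass? The barrier in free energy (harmonic, 1 M) above the reactant at its lowest located minimum in the gas phase, always with the saddle point and the minima on both sides as optimised at B3LYP-D3(BJ)/def2-SVP, comes to 29.5 kcal/mol at B3LYP-D3(BJ)/def2-SVP, 36.6 kcal/mol at M06-2X/def2-TZVP, 38.2 kcal/mol at PBE0-D3(BJ)/def2-SVP, 40.9 kcal/mol at ωB97X-D/def2-SVP and 38.4 kcal/mol at ωB97M-V/def2-TZVP.

The blind forecast of 40.0 kcal/mol for the barrier in free energy (harmonic, 1 M) above the reactant at its lowest located minimum at ωB97M-V/def2-TZVP//B3LYP-D3(BJ)/def2-SVP in the gas phase was 1.6 kcal/mol too high, which counts as a hit.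

For the two sides of the equation, the calculation has a reaction energy in free energy (harmonic, 1 M) between the separate, relaxed molecules of the two sides at ωB97M-V/def2-TZVP//B3LYP-D3(BJ)/def2-SVP in the gas phase that comes to 5.0 kcal/mol.

Now the geometry, one bond at a time. I take C2-N4. The optimised ring has a C2-N4 distance of 1.36 Å at the reactant end of the path. The saddle point has a C2-N4 distance of 1.79 Å at the transition state.

The forecast of 2.15 Å for C2-N4 was 0.36 Å too long.

I go on to the other breaking bond. The optimised ring has an N7-N3 distance of 1.34 Å at the reactant end of the path. The saddle point has an N7-N3 distance of 2.37 Å at the transition state.

The forecast of 1.95 Å for N7-N3 was 0.42 Å too short.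

Distances alone leave me short, and I want a measure of the bonding itself. By bond order is meant the Wiberg bond order in the IAO basis, by charge the IAO charge, at B3LYP-D3(BJ)/def2-SVP.

I compare the two breaking bonds at the saddle point. The bond order of C2-N4 at the transition state, 0.49, is larger than that of N7-N3, 0.20. For C2-N9 and N3-N4 the calculation has a bond order of 1.79 for C2-N9 at the transition state and a bond order of 2.65 for N3-N4.

The departing pair carries charge as well. N3 has -0.10 e on N3 at the reactant end of the path, then 0.01 e on N3 at the transition state. N4 has -0.17 e on N4 at the reactant end of the path, then 0.02 e on N4 at the transition state.

What does the route look like? The path runs in two stages through a single transition state, with no minimum between them. Along the path C2-N4 lags behind N7-N3. The calculation assigns a synchronicity of 0.86 at the transition state.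

How far along is each bond? C2-N4 stands at 63% of its change in bond order at the transition state. N7-N3 stands at 84% of its change in bond order. On average the two breaking bonds stand at 73% of their change in bond order.

The blind forecast that the transition state would be late holds: the transition state is late.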